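`Cl/[CH:3]=[CH:2]/[CH:9]=[CH2:7].O=C/[CH:5]=[CH:1]/c1ccco1`

Chlorine sits on C3, one end of the four-carbon chain C3, C2, C9, C7 in the diene `Cl/[CH:3]=[CH:2]/[CH:9]=[CH2:7]`. The other end, C7, is a methylene carrying two hydrogens, and the inner carbons C2 and C9 carry one hydrogen each. As drawn, C2-C3 and C7-C9 are the double bonds, and C9-C2 is the single bond between them. The partner `O=C/[CH:5]=[CH:1]/c1ccco1` is an unsaturated aldehyde. A formyl group sits on C5, and a furan ring sits on C1, attached through the ring carbon next to the ring oxygen. C1-C5 is the double bond between these two carbons. When the two molecules react, two bonds form: C7-C1 and C3-C5. C1-C5 drops to a single bond, C2-C3 and C7-C9 each drop to a single bond, and C9-C2 rises to a double bond. The path taken is the endo one, with formyl as the reference group. The product `O=C[C@@H:5]1[C@H:3](Cl)[CH:2]=[CH:9][CH2:7][C@H:1]1c1ccco1` has a new ring of six carbons, with chlorine on C3, the formyl group on the neighbouring C5, the furan ring on C1 and two hydrogens on C7. This reaction's class has a card (a summary in numbers, counted over reactions of one class), which rests on 39 reactions of our own computing; each is, as drawn, a Diels-Alder reaction; they all pair a 1-substituted open-chain diene with an (E)-1,2-disubstituted alkene; for each the path counted is the one that puts the dienophile's carbonyl, cyano or nitro group on its double bond endo (under the diene, towards its two inner carbons) and places the carbon that bears it 1,2 to the diene's substituted carbon on the new ring. The setting: electronic energy, ωB97M-V/def2-TZVP//B3LYP-D3(BJ)/def2-SVP, the gas phase; a barrier is measured from the separated molecules. Half of the card's barriers lie under 18.4 kcal/mol, half over it; the middle eight tenths reach from 15.1 kcal/mol to 24.7 kcal/mol. The card checks itself: one member is left out and estimated by the median of the rest, and so each in turn; the mean miss is 3.1 kcal/mol, and for 51% of the members the estimate comes within two kcal/mol. Made without this reaction, the estimate is 18.4 kcal/mol. This reaction's calculated barrier is 18.0 kcal/mol. This reaction's barrier falls inside the span of eight of ten of the card's barriers. The estimate stands 0.4 kcal/mol too high, which is smaller than the 3.1 kcal/mol that the card errs by on the mean. The two forming bonds go by length on the card: the shorter of each reaction with the shorter ones, the longer with the longer; at the saddle point, the shorter forming bond (C7-C1 here) spans 1.99 Å to 2.17 Å over the card's middle eight tenths, is estimated at 2.07 Å and calculated at 2.12 Å; the longer forming bond (C3-C5 here) spans 2.30 Å to 2.57 Å over the card's middle eight tenths, is estimated at 2.46 Å and calculated at 2.30 Å.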